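`CS(=O)(=O)/[CH:7]=[CH:4]/[CH:6]=[CH2:3].N#C/[CH:1]=[CH:2]\C#N`

One place changes: the group on C7, a terminal carbon of the diene. Twelve groups go there: methylsulfonyl, 2-furyl, trifluoromethyl, bromo, chloro, cyclopropyl, methylthio, acetoxy, methyl, methoxy, methoxymethyl and nitro. The partner stays the same throughout: `N#C/[CH:1]=[CH:2]\C#N`, with a cyano group on each of C1 and C2.

I take the methylsulfonyl member as my model: `CS(=O)(=O)/[CH:7]=[CH:4]/[CH:6]=[CH2:3].N#C/[CH:1]=[CH:2]\C#N>>CS(=O)(=O)[C@@H:7]1[CH:4]=[CH:6][CH2:3][C@H:1](C#N)[C@@H:2]1C#N`. Two bonds form, C3-C1 and C7-C2. The reacting atoms make a ring of six atoms at the transition state. C6-C4 rises to a double bond. C3-C6, C4-C7 and C1-C2 each drop to a single bond. The same bonds change in all twelve members.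

Now I look at where the group sits. It stands on C7 itself, so it is bonded directly to an atom that takes up a new bond. The other end of the diene, C3, is a plain methylene end.

I sort the groups by the atom that joins them to C7. Sulfur joins two, methylthio in `[CH2:3]=[CH:6]/[CH:4]=[CH:7]/SC` and methylsulfonyl. Oxygen joins two, methoxy in `[CH2:3]=[CH:6]/[CH:4]=[CH:7]/OC` and acetoxy. Nitrogen joins the nitro group alone. Chloro and bromo are halogens bonded straight to C7. Carbon joins the remaining five: methyl, methoxymethyl, cyclopropyl, trifluoromethyl and 2-furyl.

How high is each barrier? One convention comes first: unless something else is named, an energy here is an electronic energy at ωB97M-V/def2-TZVP on geometries from B3LYP-D3(BJ)/def2-SVP in the gas phase, and a barrier is counted from the separated molecules.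

I begin with a group of three: the lowest barriers in electronic energy above the separated molecules at ωB97M-V/def2-TZVP//B3LYP-D3(BJ)/def2-SVP in the gas phase in the series are about the same: 13.1 kcal/mol for the methoxymethyl member, 13.2 kcal/mol for the methylthio member and 13.4 kcal/mol for the acetoxy member. Next I set an oxygen group beside a carbon group, and the barrier in electronic energy above the separated molecules at ωB97M-V/def2-TZVP//B3LYP-D3(BJ)/def2-SVP in the gas phase for the methyl member, 15.5 kcal/mol, and that for the methoxy member, 14.6 kcal/mol, are about the same. The two halogens go side by side, and the barrier in electronic energy above the separated molecules at ωB97M-V/def2-TZVP//B3LYP-D3(BJ)/def2-SVP in the gas phase for the bromo member, 18.1 kcal/mol, and that for the chloro member, 18.0 kcal/mol, are about the same. Then I pair a sulfur group with a carbon group: the barrier in electronic energy above the separated molecules at ωB97M-V/def2-TZVP//B3LYP-D3(BJ)/def2-SVP in the gas phase for the methylsulfonyl member, 18.5 kcal/mol, is higher than that for the 2-furyl member, 15.9 kcal/mol. Among the carbon groups, the calculation gives a 14.7 kcal/mol barrier in electronic energy above the separated molecules at ωB97M-V/def2-TZVP//B3LYP-D3(BJ)/def2-SVP in the gas phase for the cyclopropyl member. Another carbon group stands at a 19.5 kcal/mol barrier in electronic energy above the separated molecules at ωB97M-V/def2-TZVP//B3LYP-D3(BJ)/def2-SVP in the gas phase for the trifluoromethyl member. The one nitrogen group comes with a 20.3 kcal/mol barrier in electronic energy above the separated molecules at ωB97M-V/def2-TZVP//B3LYP-D3(BJ)/def2-SVP in the gas phase for the nitro member. Over all twelve I note a range of 7.2 kcal/mol between the lowest and the highest value of the barrier in electronic energy above the separated molecules at ωB97M-V/def2-TZVP//B3LYP-D3(BJ)/def2-SVP in the gas phase in the series.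

Next I turn to the bonds and charges, and I fix the terms: by bond order is meant the Wiberg bond order in the IAO basis, by charge the IAO charge, at B3LYP-D3(BJ)/def2-SVP.

Where does the reaction stand at the saddle point? The transition state is early in all twelve members. I take one case: the two forming bonds have made 37% of their change in bond order on average at the transition state of the methoxy member.

Which of the two new bonds has come further? C3-C1 is further along than C7-C2 at the transition state of the methoxy member, with a synchronicity of 0.71 at the transition state of the methoxy member. Then at the transition state of the methylthio member, C3-C1 is further along than C7-C2, with a synchronicity of 0.70 at the transition state of the methylthio member. Next, at the transition state of the 2-furyl member, C7-C2 is less advanced than C3-C1, with a synchronicity of 0.68 at the transition state of the 2-furyl member. I move to the methylsulfonyl group: at the transition state of the methylsulfonyl member, C3-C1 and C7-C2 are about equally far along, with a synchronicity of 0.95 at the transition state of the methylsulfonyl member. I finish this question with the trifluoromethyl group: at the transition state of the trifluoromethyl member, C3-C1 and C7-C2 are about equally far along, with a synchronicity of 0.96 at the transition state of the trifluoromethyl member.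

Now charge, one atom at a time. I start with C7, the atom that bears the group. In rising order of the charge on C7 at the transition state: the methylsulfonyl member, -0.33 e; the methylthio member, -0.22 e; the bromo member, -0.17 e, and the trifluoromethyl member, -0.16 e, about the same; the chloro member, -0.12 e, and the 2-furyl member, -0.11 e, about the same; the methoxymethyl member, -0.08 e, and the cyclopropyl member, -0.07 e, and the nitro member, -0.07 e, and the methyl member, -0.06 e, about the same; the acetoxy member, 0.09 e; the methoxy member, 0.13 e.

Does the charge on C7 go along with the barrier?

Among the twelve members, in thirty-three of the forty-seven pairs that differ in both, the lower barrier in electronic energy above the separated molecules at ωB97M-V/def2-TZVP//B3LYP-D3(BJ)/def2-SVP in the gas phase goes with the more positive charge on C7 at the transition state, in the other fourteen with the more negative: the two do not go one way together; in seven further pairs the barrier differs though that charge does not.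

I move on to C2, the carbon that bonds to C7. For the sulfur groups I read -0.22 e on C2 at the transition state of the methylthio member and -0.16 e on C2 at the transition state of the methylsulfonyl member. For the oxygen groups I read -0.23 e on C2 at the transition state of the methoxy member and -0.20 e on C2 at the transition state of the acetoxy member. For the nitro group and the halogens I read -0.15 e on C2 at the transition state of the nitro member, -0.17 e on C2 at the transition state of the bromo member and -0.18 e on C2 at the transition state of the chloro member. For three of the carbon groups I read -0.18 e on C2 at the transition state of the methyl member, -0.18 e on C2 at the transition state of the methoxymethyl member and -0.19 e on C2 at the transition state of the cyclopropyl member. The last two carbon groups give -0.16 e on C2 at the transition state of the trifluoromethyl member and -0.20 e on C2 at the transition state of the 2-furyl member.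

Does the charge on C2 go along with the barrier?

Among the twelve members, in twenty-seven of the twenty-nine pairs that differ in both, the lower barrier in electronic energy above the separated molecules at ωB97M-V/def2-TZVP//B3LYP-D3(BJ)/def2-SVP in the gas phase goes with the more negative charge on C2 at the transition state, in the other two with the less negative; in twenty-five further pairs the barrier differs though that charge does not.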